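What did the forecaster have to go on? It had the drawn structures, the list of bonds that change, and the method to be used. It had no energy, no length and no bond order. The reactant is `COC[C@]1(C)COOO1`, written with labels as `COC[C@@:1]1(C)[O:3][O:2][O:8][CH2:6]1`. It is a five-membered ring holding three oxygen atoms in a row, O3, O2 and O8, and two carbon atoms, C1 and C6. C1 bears a methyl group and a methoxymethyl group. C6 is a plain methylene. The products are `[CH2:6]=[O:8]` and `COC/[C:1](C)=[O+:3]\[O-:2]`. To get there, C1-C6 breaks and O2-O8 breaks. O8-C6 rises to a double bond, and C1-O3 rises to a double bond as well. O3 then carries a formal positive charge and O2 a formal negative one.

How did the reasoning run from there? The forecaster reasoned that the oxygen-oxygen bond is the weak link of the ring. It expected the motion to start at that bond, so that this bond would be stretched further at the saddle point than the carbon-carbon bond. The carbon-carbon bond was thought to be the stronger of the two, and it was expected to be stretched by a smaller amount. On the barrier, the forecaster argued that the weak oxygen-oxygen linkage should keep the climb down. It reasoned further that the two carbon groups on C1 should stabilise the cationic character of that carbon in the fragment that keeps two oxygen atoms. As for the look of the saddle point, the forecaster pictured both bonds as only partly broken, and it assumed a reaction energy close to zero or somewhat below. From these two points the forecaster concluded that the transition state should be central.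

What has to be known to test this? Geometry comes before energy, and each stretch needs its starting value. The optimised ring has C1-C6 measuring 1.56 Å at the reactant end of the path and O2-O8 measuring 1.43 Å. The carbon-carbon distance is the one to follow now. At the saddle point the calculation finds C1-C6 measuring 1.86 Å at the transition state. On that distance, the forecast of 1.95 Å for C1-C6 came out 0.09 Å too long, which counts as a hit. And the peroxide link? The same structure shows O2-O8 measuring 2.09 Å. The forecast of 2.10 Å for O2-O8 came out 0.01 Å too long, which counts as a hit.

A length alone does not tell how much bonding is left, and for that a definition is needed: by bond order is meant the Wiberg bond order in the IAO basis, by charge the IAO charge, at B3LYP-D3(BJ)/def2-SVP. The saddle point keeps C1-C6 with a bond order of 0.53 at the transition state and O2-O8 with a bond order of 0.35. How far along its own way is each bond? In terms of progress, C1-C6 has made 44% of its change in bond order, while O2-O8 has made 63% of its change in bond order. The two bonds that tighten can be asked about as well: the computed values are C1-O3 with a bond order of 1.13 and O8-C6 with a bond order of 1.47. For the pair of breaking bonds, on average the two breaking bonds stand at 54% of their change in bond order. Where the saddle point lies on the path: the blind forecast that the transition state would be central holds: the transition state is central.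

What remains is the height of the climb, and a height needs a convention: energies are given in electronic energy at PBE0-D3(BJ)/def2-SVP//B3LYP-D3(BJ)/def2-SVP in the gas phase, unless something else is named, and a barrier is counted from the reactant at its lowest located minimum. What lies on the far side of the saddle point? The fragmentation comes with a 6.0 kcal/mol reaction energy in electronic energy between the separate, relaxed molecules of the two sides at PBE0-D3(BJ)/def2-SVP//B3LYP-D3(BJ)/def2-SVP in the gas phase. For the climb itself the computed result is a barrier of 19.0 kcal/mol in electronic energy above the reactant at its lowest located minimum at PBE0-D3(BJ)/def2-SVP//B3LYP-D3(BJ)/def2-SVP in the gas phase. Against this number, the blind forecast of 16.0 kcal/mol for the barrier in electronic energy above the reactant at its lowest located minimum at PBE0-D3(BJ)/def2-SVP//B3LYP-D3(BJ)/def2-SVP in the gas phase came out 3.0 kcal/mol too low.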